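`CC(=O)[C:1]#[N+:6][O-:7].COC(OC)[CH:9]=[CH2:5]`

Five atoms make up the ring in which the bonds change: C1, N6 and O7 of the nitrile oxide, C5 and C9 of the alkene. The first partner is `CC(=O)[C:1]#[N+:6][O-:7]`. In it C1 carries an acetyl group and is triply bonded to N6, which bears a formal positive charge, while the terminal O7 bears the negative one. The second partner is `COC(OC)[CH:9]=[CH2:5]`. Here C5 is the unsubstituted methylene end of the double bond, and C9 is the end that carries the dimethoxymethyl group. The product `COC(OC)[C@@H:9]1[O:7][N:6]=[C:1](C(C)=O)[CH2:5]1` contains a five-membered ring built from exactly these atoms, with the acetyl group still on C1 and the dimethoxymethyl group still on C9.

Reading the two sides of the equation against each other gives the list of changes. C1-C5 forms, and O7-C9 forms. The triple bond C1-N6 drops to a double bond. The double bond C5-C9 drops to a single bond. N6 and O7 are joined by a single bond on both sides as drawn, and both formal charges are gone in the product.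

The structures leave several things open. How high is the barrier? Where on the path does the transition state lie? Do the carbon-carbon bond and the carbon-oxygen bond close together, or one after the other?

Two conventions are needed to follow the path. For the energies, what follows is electronic energy at B3LYP-D3(BJ)/def2-SVP in the gas phase wherever nothing else is named, with each barrier counted from the complex of the two partners. For the bonds, by bond order is meant the Wiberg bond order in the IAO basis.

The place to look at the reactant end is the pair of gaps that must close, from C1 to C5 and from O7 to C9. In the calculation, at 3% of the stretch of the path in which the bonds change the electronic energy at B3LYP-D3(BJ)/def2-SVP in the gas phase is 8.2 kcal/mol above the complex of the two partners, with C1-C5 at 2.51 Å (bond order 0.07), O7-C9 at 2.75 Å (0.05).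

The next thing to ask for is the top of the energy profile. The computed path has a barrier in electronic energy above the complex of the two partners at B3LYP-D3(BJ)/def2-SVP in the gas phase that comes to 11.3 kcal/mol. A single-point energy on the same geometries yields a barrier in electronic energy above the complex of the two partners at ωB97M-V/def2-TZVP//B3LYP-D3(BJ)/def2-SVP in the gas phase that comes to 13.0 kcal/mol. As for its place on the path, the transition state lies at 26% of the stretch of the path in which the bonds change.

Beyond the top, the same two contacts are the ones to watch, now on the product side, where the lengths and bond orders tell how each new bond stands. There, at 74% of the stretch of the path in which the bonds change the electronic energy at B3LYP-D3(BJ)/def2-SVP in the gas phase is 15.8 kcal/mol below the complex of the two partners, with C1-C5 at 1.58 Å (bond order 0.91), O7-C9 at 2.04 Å (0.61).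

What remains is the question of sequence for the two ring-closing bonds. Each bond has its own midpoint on the path: C1-C5 is half changed at 40% of the stretch of the path in which the bonds change, and O7-C9 is half changed at 57% of that stretch. For the sequence as a whole, along the path C1-C5 changes before O7-C9.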